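Student: In `COC/[CH:8]=[CH:5]/[CH2:1][CH2:3]/[CH:6]=[CH:7]/C>>COC[C@H:8]([C@@H:7](C)[CH:6]=[CH2:3])[CH:5]=[CH2:1]`, how do I follow what happens to the carbon chain, and how high is the climb?

Tutor: Let us begin with the drawing of the reactant, `COC/[CH:8]=[CH:5]/[CH2:1][CH2:3]/[CH:6]=[CH:7]/C`. It is an open chain with two carbon-carbon double bonds, C5-C8 and C7-C6. Between them lie two methylene groups, C1 and C3, joined by a single bond. C8 carries a methoxymethyl group, and C7 carries a methyl group. Both double bonds are drawn trans.

Now the product, `COC[C@H:8]([C@@H:7](C)[CH:6]=[CH2:3])[CH:5]=[CH2:1]`. Here C7 and C8 are joined, and each of them is a stereocentre that still carries its own group. C1 and C3 have become the ends of two vinyl groups. Reading the two drawings against each other gives the list of changes. C7-C8 forms. C3-C1 breaks. C6-C3 rises to a double bond, and so does C1-C5. C7-C6 drops to a single bond, and so does C5-C8. The six atoms involved are C1, C3, C6, C7, C8 and C5, and at the transition state the reacting atoms form a ring of six atoms, which the calculation finds as a chair.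

That leaves three questions. Where on the path does the transition state lie? How do the two sigma bonds, the one being made and the one being lost, stand at either end of the path? And how high is the barrier?

Two conventions come in here. For the bonds, charges are IAO charges and bond orders are Wiberg bond orders in the IAO basis. For the energies, barriers are counted from the minimum at the reactant end of the path; unless something else is named they are given in electronic energy, in the gas phase, at B3LYP-D3(BJ)/def2-SVP.

Look at the distance between C7 and C8 and at the single bond between the two methylene carbons near the reactant end: at 4% of the stretch of the path in which the bonds change the electronic energy at B3LYP-D3(BJ)/def2-SVP in the gas phase is 12.9 kcal/mol above the minimum at the reactant end of the path, with C7-C8 at 2.55 Å (bond order 0.06), C3-C1 at 1.60 Å (0.93).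

Where is the top? In the calculation the transition state comes at 52% of the stretch of the path in which the bonds change, and judged by how far the bond changes have come, the transition state is central. As for the progress of the two sigma bonds, C3-C1 reaches half of its change at 46% of the stretch of the path in which the bonds change, and C7-C8 reaches half of its change at 53% of that stretch. On the course as a whole, the path runs in one stage.

Next, turn to the same two distances near the product end, where the question is what remains between C1 and C3: at 96% of the stretch of the path in which the bonds change the electronic energy at B3LYP-D3(BJ)/def2-SVP in the gas phase is 18.0 kcal/mol above the minimum at the reactant end of the path, with C7-C8 at 1.65 Å (bond order 0.89), C3-C1 at 2.61 Å (0.05).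

Now the height. On the path itself the computed top corresponds to a barrier of 34.7 kcal/mol in electronic energy above the minimum at the reactant end of the path at B3LYP-D3(BJ)/def2-SVP in the gas phase. A single-point energy on the same geometries yields a barrier of 40.7 kcal/mol in electronic energy above the minimum at the reactant end of the path at ωB97M-V/def2-TZVP//B3LYP-D3(BJ)/def2-SVP in the gas phase.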